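Notes to self on the cycloaddition `[CH:1]#[N+:9][NH-:2].COC[C:4](C(=O)OC)=[CH2:5]>>COC[C@:4]1(C(=O)OC)[CH:1]=[N:9][NH:2][CH2:5]1`.

Start with what sits where. The three-atom partner `[CH:1]#[N+:9][NH-:2]` is a chain C1, N9, N2: C1 carries one hydrogen, N9 is drawn with the positive formal charge, N2 carries one hydrogen and the negative formal charge. The alkene `COC[C:4](C(=O)OC)=[CH2:5]` has an unsubstituted methylene end, C5, and a carbon C4 that bears two groups, a methyl ester and a methoxymethyl group. In the product `COC[C@:4]1(C(=O)OC)[CH:1]=[N:9][NH:2][CH2:5]1` C4 has become a stereocentre with four carbon neighbours, and it is part of a five-membered ring as drawn.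

Which bonds have to change? C1-C4 forms and N2-C5 forms. The triple bond drawn for C1-N9 is a double bond in the product, and C4-C5 drops to a single bond. So the carbon end of the chain goes to the substituted alkene carbon, and the nitrogen end goes to the methylene.

At the saddle point the reacting atoms C1, N9, N2, C5 and C4 form a ring of five atoms, and the ester carbonyl group is s-trans to the reacting C4-C5 double bond. The saddle point and the minima on both sides were optimised at B3LYP-D3(BJ)/def2-SVP; the other levels are single points on those structures.

Questions to keep open. How high is the barrier at the geometry's own level? What do the other levels give for the same saddle point? How large is each shift, and which way does it go? Does the reaction energy differ from level to level as well?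

Convention for all energies below: barriers are counted from the separated molecules; unless something else is named they are given in electronic energy, in the gas phase, at B3LYP-D3(BJ)/def2-SVP.

For the barrier at the geometry's own level I get a 2.2 kcal/mol barrier in electronic energy above the separated molecules at B3LYP-D3(BJ)/def2-SVP in the gas phase. The matching energy of the step is a reaction energy in electronic energy between the separate, relaxed molecules of the two sides at B3LYP-D3(BJ)/def2-SVP in the gas phase that comes to -61.6 kcal/mol.

Next level by name. The single points yield a 6.6 kcal/mol barrier in electronic energy above the separated molecules at M06-2X/def2-TZVP//B3LYP-D3(BJ)/def2-SVP in the gas phase. As for the shift, going from B3LYP-D3(BJ)/def2-SVP to M06-2X/def2-TZVP//B3LYP-D3(BJ)/def2-SVP, in electronic energy in the gas phase, raises the barrier, counted from the separated molecules, by 4.4 kcal/mol. Alongside it stands a reaction energy in electronic energy between the separate, relaxed molecules of the two sides at M06-2X/def2-TZVP//B3LYP-D3(BJ)/def2-SVP in the gas phase that comes to -63.0 kcal/mol.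

Third level. Here the computed value is a 7.5 kcal/mol barrier in electronic energy above the separated molecules at ωB97X-D/def2-TZVP//B3LYP-D3(BJ)/def2-SVP in the gas phase. The step itself has a reaction energy in electronic energy between the separate, relaxed molecules of the two sides at ωB97X-D/def2-TZVP//B3LYP-D3(BJ)/def2-SVP in the gas phase that comes to -63.8 kcal/mol. For the shift at this saddle point, going from B3LYP-D3(BJ)/def2-SVP to ωB97X-D/def2-TZVP//B3LYP-D3(BJ)/def2-SVP, in electronic energy in the gas phase, raises the barrier, counted from the separated molecules, by 5.3 kcal/mol.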